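`C[C@H:3]1[CH2:2][C:8](c2ccc(C(F)(F)F)cc2)=[N:5]1>>C/[CH:3]=[N:5]/[C:8](c1ccc(C(F)(F)F)cc1)=[CH2:2]`

`C[C@@H:3]1[CH2:2][C:8](c2c(F)c(F)c(F)c(F)c2F)=[N:5]1>>C/[CH:3]=[N:5]/[C:8](c1c(F)c(F)c(F)c(F)c1F)=[CH2:2]`

One class holds both reactions shown: taken from left to right as drawn, either one is a four-electron ring opening of a 1-azetine.

Both reactions share the same reacting core and the same set of atoms whose bonds change. On the left-hand side of each stands a four-membered ring with one nitrogen atom and three carbon atoms. Its atoms run C2, C3, N5, C8 and back to C2; C3 carries a methyl group, and C8 and N5 are joined by a double bond. On the right-hand side of each stands an open chain, with C3 bonded to N5, N5 to C8, and C8 to a terminal methylene carbon, C2. The C2-C3 bond breaks, and no pair of atoms that was unbonded on the left-hand side is bonded on the right-hand side. C2-C8 rises to a double bond. N5-C3 rises to a double bond. C8-N5 drops to a single bond.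

The one group that is changed is the aryl ring on C8. In the 4-(trifluoromethyl)phenyl member it is a phenyl ring with a trifluoromethyl group para to the bond to C8; in the pentafluorophenyl member, each of the five remaining ring positions carries a fluorine atom. On both sides of both reactions this group sits directly on C8, itself an atom whose bonds change. The fluorine atoms stand further off, on the aryl ring.

A reaction energy is, for both members, the difference between the reactant and the product, each at its lowest located minimum, left-hand side subtracted from right-hand side; reaction energies are ranked with their signs, the more negative being the lower, and not ranked at 1.0 kcal/mol or less apart; gas phase and electronic energy are common to the four reaction energies; structures are not part of the comparison: reactants and products are those optimised at B3LYP-D3(BJ)/def2-SVP for both levels.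

At M06-2X/def2-TZVP, -2.7 kcal/mol is computed as the reaction energy of the 4-(trifluoromethyl)phenyl member, -3.6 kcal/mol as that of the pentafluorophenyl member; with a difference of 0.9 kcal/mol no lower member is named.

For the reaction energy at ωB97M-V/def2-TZVP the calculation returns -1.1 kcal/mol for the 4-(trifluoromethyl)phenyl member and -2.2 kcal/mol for the pentafluorophenyl member: a difference of 1.1 kcal/mol, and the pentafluorophenyl member lies lower.

Subtracting the 4-(trifluoromethyl)phenyl member's reaction energy from the pentafluorophenyl member's gives the energy of a formal exchange: the pentafluorophenyl member's reaction forwards, the 4-(trifluoromethyl)phenyl member's backwards.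

As the level changes, the 4-(trifluoromethyl)phenyl member's reaction energy shifts by +1.6 kcal/mol, the pentafluorophenyl member's by +1.4 kcal/mol; that takes the difference from -0.9 kcal/mol to -1.1 kcal/mol: a change of 0.2 kcal/mol.

Within the class (399 counted pairs from 336 reactions), this change of level shifts a reaction energy by 2.1 kcal/mol and the difference within a pair by 0.2 kcal/mol, median sizes; in eight pairs out of ten the difference changes by at most 0.6 kcal/mol; a lower member is named at M06-2X/def2-TZVP in 296 pairs; at ωB97M-V/def2-TZVP that member stays lower in 273, gives way in none, and the call is too close in 23; this pair was itself counted for the class.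

In the case of one more pair from this class, estimate the difference at ωB97M-V/def2-TZVP by the one at M06-2X/def2-TZVP; eight times out of ten the two lie within 0.6 kcal/mol; the lower member stays the lower in 273 of 296 pairs that can be ranked; a difference changes by 0.2 kcal/mol in the median, a reaction energy on its own shifts by 2.1 kcal/mol: at least twice as much; the accuracy of either level is not what these counts test.

This pair: a change of 0.2 kcal/mol in the difference, within the 0.6 kcal/mol that covers eight pairs in ten; at M06-2X/def2-TZVP no lower member can be named, while at ωB97M-V/def2-TZVP the pentafluorophenyl member lies lower.

How often such an estimate holds was counted on some computed cases of the class; for further cases it may hold less often.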